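I start with what is drawn: `C/[CH:5]=[CH:3]/[CH:4]=[CH2:8].FC[CH:7]=[O:6]>>C[C@@H:5]1[CH:3]=[CH:4][CH2:8][O:6][C@@H:7]1CF`. That is the fluoro member. The diene is `[CH2:8]=[CH:4]/[CH:3]=[CH:5]/C`, the same in both members. C5 carries a methyl group. C8 is a methylene end. The aldehyde carbon C7 carries one carbon, and that carbon carries the fluorine. The fluorine therefore sits next to a reacting atom, on the carbon attached to C7. The other aldehyde is `CC(C)OC[CH:7]=[O:6]`. Here the same carbon carries an isopropoxy group, joined through its ether oxygen. Nothing else changes. Two bonds form, C5-C7 and C8-O6. C7-O6, C3-C5 and C4-C8 each drop to a single bond. C3-C4 rises to a double bond. The product ring has six atoms.

What should the group do? The forecaster reasoned that an aldehyde would be a reluctant partner for this diene. It reasoned that the barrier should depend on how low the empty orbital of the carbonyl would lie. The forecaster thought that any pull of electron density away from C7 and O6 would bring the barrier down. It judged that fluorine would pull harder than the ether oxygen through the saturated carbon. The forecaster argued that the branched isopropoxy group would also have to twist away from the methyl group on C5. It expected the fluoro member to have the lower barrier, and it guessed a size for the gap.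

What follows is electronic energy at ωB97M-V/def2-TZVP on geometries from B3LYP-D3(BJ)/def2-SVP in the gas phase, with each barrier counted from the separated molecules, wherever nothing else is named. The blind forecast that the fluoro member would have the lower barrier holds: the barrier in electronic energy above the separated molecules at ωB97M-V/def2-TZVP//B3LYP-D3(BJ)/def2-SVP in the gas phase for the isopropoxy member, 25.3 kcal/mol, is higher than that for the fluoro member, 23.3 kcal/mol. On the size of the gap, the blind forecast of 2.0 kcal/mol for the gap by which the fluoro member would lie below the other, both barriers taken in electronic energy above the separated molecules at ωB97M-V/def2-TZVP//B3LYP-D3(BJ)/def2-SVP in the gas phase, came out exactly right, which counts as a hit. Read from one member to the other, the barrier in electronic energy above the separated molecules at ωB97M-V/def2-TZVP//B3LYP-D3(BJ)/def2-SVP in the gas phase of the isopropoxy member lies 2.0 kcal/mol above that of the fluoro member.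

Now I look at each transition state. The group stands next to C7. The bond to ask about is C5-C7, and then C8-O6. The charges on the four atoms of those two bonds come with them. Bond orders are Wiberg bond orders in the IAO basis and charges are IAO charges, at B3LYP-D3(BJ)/def2-SVP. The two members are about the same in the share of its change in bond order that C5-C7 has made, the share of its change in bond order that C8-O6 has made, the charge on C5, the charge on C8, the charge on C7 and the charge on O6, all at the transition state. I take that as the finding and move on.

Where does the saddle point sit between the two ends? The transition state is central in both members.

Where does the step end? The reaction energy in electronic energy between the separate, relaxed molecules of the two sides at ωB97M-V/def2-TZVP//B3LYP-D3(BJ)/def2-SVP in the gas phase for the fluoro member, -28.2 kcal/mol, is lower than that for the isopropoxy member, -26.8 kcal/mol.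

I check one more pair of barriers. The barrier in electronic energy above the separated molecules at B3LYP-D3(BJ)/def2-SVP in the gas phase for the isopropoxy member, 19.4 kcal/mol, is higher than that for the fluoro member, 17.0 kcal/mol.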